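A forecaster handed these two structures would first look for the ring that has to close between them. The step as drawn is `C=C[N:1]=[N+:8]=[N-:5].Clc1ccc([C:4]#[CH:2])cc1>>C=C[n:1]1[n:8][n:5][c:4](-c2ccc(Cl)cc2)[cH:2]1`. The step drawn here, read from left to right, is a 1,3-dipolar cycloaddition of an azide to an alkyne. Here partner A is `C=C[N:1]=[N+:8]=[N-:5]`, which bears N1, N5 and N8, and partner B is `[CH:2]#[C:4]c1ccc(Cl)cc1`, which bears C2 and C4. Read off the drawing, N1 carries the vinyl group and N5 is the terminal nitrogen, with N8 between them; C4 carries the chlorophenyl group and C2 carries the hydrogen. The bonds that form are N1-C2 and N5-C4. Three nitrogens and two carbons then make up a five-membered ring in the product, `C=Cn1cc(-c2ccc(Cl)cc2)nn1`.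

The forecaster pictured both new bonds forming in the same step. It reasoned that the vinyl group would make N1 a somewhat poorer nucleophilic end. The forecaster argued that the aryl group and the para chlorine would lower the alkyne orbitals modestly. The forecaster judged that so weakly activated an alkyne would face a real barrier in a thermal addition, and the forecaster inferred one figure for that barrier, counted from the separated molecules with zero-point correction. The forecaster expected N5-C4 to be the more advanced of the two forming bonds. It mistook N5 for the more nucleophilic end, which in an azide is the substituted nitrogen, N1, and reasoned that C4 would be the more electrophilic alkyne carbon. N1-C2 was expected to lag, and the forecaster assumed a distance of its own for each bond. The forecaster concluded that both distances would stay far from their ring values. The forecaster inferred that a strongly exothermic step should have an early transition state.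

The calculation now takes over, and energies come first. Unless the sentence names something else, read every energy as electronic energy with zero-point energy at ωB97M-V/def2-TZVP on geometries from B3LYP-D3(BJ)/def2-SVP in the gas phase and every barrier as measured from the separated molecules. A first figure for the climb is a barrier of 15.2 kcal/mol in electronic energy above the separated molecules at B3LYP-D3(BJ)/def2-SVP in the gas phase. Next comes a barrier of 21.9 kcal/mol in electronic energy with zero-point energy above the separated molecules at ωB97M-V/def2-TZVP//B3LYP-D3(BJ)/def2-SVP in the gas phase. The blind forecast of 24.0 kcal/mol for the barrier in electronic energy with zero-point energy above the separated molecules at ωB97M-V/def2-TZVP//B3LYP-D3(BJ)/def2-SVP in the gas phase was 2.1 kcal/mol too high. Over the whole step the energy change is a reaction energy of -68.4 kcal/mol in electronic energy with zero-point energy between the separate, relaxed molecules of the two sides at ωB97M-V/def2-TZVP//B3LYP-D3(BJ)/def2-SVP in the gas phase.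

How is the climb shared between the partners? The electronic distortion energy of partner A at B3LYP-D3(BJ)/def2-SVP in the gas phase, 17.8 kcal/mol, is larger than that of partner B, 9.1 kcal/mol. Opposite these two costs stands an electronic interaction energy of -11.6 kcal/mol between the two distorted partners at the transition state at B3LYP-D3(BJ)/def2-SVP in the gas phase. The frontier orbitals come next. Partner A has the HOMO of partner A at -6.6 eV at B3LYP-D3(BJ)/def2-SVP and the LUMO of partner A at -1.1 eV at B3LYP-D3(BJ)/def2-SVP. Partner B has the HOMO of partner B at -6.5 eV at B3LYP-D3(BJ)/def2-SVP and the LUMO of partner B at -1.3 eV at B3LYP-D3(BJ)/def2-SVP. Between the partners, the gap from the HOMO of partner A to the LUMO of partner B at B3LYP-D3(BJ)/def2-SVP, 5.3 eV, and the gap from the HOMO of partner B to the LUMO of partner A at B3LYP-D3(BJ)/def2-SVP, 5.4 eV, are about the same.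

The geometry of the saddle point is the next question. For the bond to the terminal alkyne carbon, the optimised structure has N1-C2 at 2.17 Å at the transition state. The forecast of 2.30 Å for N1-C2 was 0.13 Å too long, which counts as a hit. At the aryl-bearing carbon there is N5-C4 at 2.22 Å. The forecast of 2.15 Å for N5-C4 was 0.07 Å too short, which counts as a hit. Set side by side, N5-C4 at the transition state, 2.22 Å, is longer than N1-C2, 2.17 Å. For comparison, the calculation has N1-C2 at 1.36 Å at the product end of the path and N5-C4 at 1.37 Å.

Two further measures now enter: charges are IAO charges and bond orders are Wiberg bond orders in the IAO basis, at B3LYP-D3(BJ)/def2-SVP. Partner A starts with a charge of -0.26 e on N1 at the reactant end of the path and a charge of -0.15 e on N5. Its two ends then show a charge of -0.16 e on N1 at the transition state and a charge of -0.14 e on N5. Partner B starts with a charge of -0.22 e on C2 at the reactant end of the path and a charge of -0.03 e on C4. Its two carbons then show a charge of -0.18 e on C2 at the transition state and a charge of -0.05 e on C4.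

Turning to the bonds, the bond order of N1-C2 at the transition state, 0.28, and that of N5-C4, 0.28, are about the same. Within the reacting chains the calculation has an N8-N5 bond order of 2.14 at the transition state and a C2-C4 bond order of 2.49. On the scale from reactant to product bond order, N1-C2 has covered 22% of the way to its product bond order, while N5-C4 has covered 21% of the way to its product bond order. At the transition state, N1-C2 and N5-C4 are about equally far along. The path has a single stage. The last question is how far along the path the saddle point stands. On average the two forming bonds stand at 22% of their change in bond order at the transition state. The blind forecast that the transition state would be early holds: the saddle point is early.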